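Bonds to make and break, read off `FC(F)(F)[C:3]#[N+:5][N-:4]c1ccccc1.FC(F)(F)[C:7]#[N:8]>>FC(F)(F)[c:3]1[n:5][n:4](-c2ccccc2)[c:7](C(F)(F)F)[n:8]1`: C3-N8 and N4-C7 are the two that form, and no bond breaks outright. C3-N5 and N8-C7 are drawn as triple bonds on the left and as ring bonds on the right. The product ring has five members, running C3, N5, N4, C7, N8 and back to C3. C3 and C7 each carry a trifluoromethyl group, and the phenyl group stays on N4. On the left, N5 carries the formal plus charge and N4 the formal minus charge; on the right, neither carries a formal charge.

As drawn, from left to right, this step is a 1,3-dipolar cycloaddition of a nitrile imine to a cyano group.

At the saddle point the reacting atoms form a ring of five atoms. That saddle point and the minima on both sides were optimised at B3LYP-D3(BJ)/def2-SVP, and every other level here is a single point on those geometries. Open questions for later me: how high is the saddle point above the separated molecules, how high is it above the complex of the two partners, and how large is the difference from one level to the next?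

Start with the level of the geometries. Unless something else is named, barriers are counted from the separated molecules and given in electronic energy, in the gas phase, at B3LYP-D3(BJ)/def2-SVP. For the separated molecules, the calculation gives a 1.2 kcal/mol barrier in electronic energy above the separated molecules at B3LYP-D3(BJ)/def2-SVP in the gas phase. The complex is the other starting point, and the climb from there is an 8.0 kcal/mol barrier in electronic energy above the complex of the two partners at B3LYP-D3(BJ)/def2-SVP in the gas phase. Counted from the complex of the two partners the barrier in electronic energy at B3LYP-D3(BJ)/def2-SVP in the gas phase is 6.8 kcal/mol higher than counted from the separated molecules. The depth of the complex is no sharp number here: in a double-zeta basis close partners borrow each other's basis functions, and that lowers both the complex and the transition state by a few kcal/mol against the separated molecules. What about the whole step, from the two reactants to the product `FC(F)(F)c1nc(C(F)(F)F)n(-c2ccccc2)n1`? Here the calculation arrives at a reaction energy of -87.8 kcal/mol in electronic energy between the separate, relaxed molecules of the two sides at B3LYP-D3(BJ)/def2-SVP in the gas phase.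

Next single point: same basis set, another functional. Starting again from the separated molecules, this one yields a 1.0 kcal/mol barrier in electronic energy above the separated molecules at PBE0-D3(BJ)/def2-SVP//B3LYP-D3(BJ)/def2-SVP in the gas phase. Starting from the complex, the number is a 7.1 kcal/mol barrier in electronic energy above the complex of the two partners at PBE0-D3(BJ)/def2-SVP//B3LYP-D3(BJ)/def2-SVP in the gas phase. For the whole step, note a reaction energy of -98.7 kcal/mol in electronic energy between the separate, relaxed molecules of the two sides at PBE0-D3(BJ)/def2-SVP//B3LYP-D3(BJ)/def2-SVP in the gas phase. Set against B3LYP-D3(BJ)/def2-SVP, PBE0-D3(BJ)/def2-SVP//B3LYP-D3(BJ)/def2-SVP moves the barrier, counted from the separated molecules, by 0.2 kcal/mol: the two values count as about the same; both barriers are in electronic energy in the gas phase.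

The last single point has both another functional and another basis set. Its entry for the saddle point is an 8.2 kcal/mol barrier in electronic energy above the separated molecules at ωB97X-D/def2-TZVP//B3LYP-D3(BJ)/def2-SVP in the gas phase. Its entry for the whole step is a reaction energy of -89.0 kcal/mol in electronic energy between the separate, relaxed molecules of the two sides at ωB97X-D/def2-TZVP//B3LYP-D3(BJ)/def2-SVP in the gas phase. Set against B3LYP-D3(BJ)/def2-SVP, ωB97X-D/def2-TZVP//B3LYP-D3(BJ)/def2-SVP raises the barrier, counted from the separated molecules, by 7.0 kcal/mol; both barriers are in electronic energy in the gas phase.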